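The bonds to be made and broken, named by the labels of `C[CH2:1]/[N:4]=[CH:7]\[CH3:2]>>C[CH:1]=[N+:4]=[CH-:7].[CH4:2]`, are these: C2-H1 forms, while C2-C7 and C1-H1 break. The steps of its class are taken from two public data sets and computed anew: those in which the same pattern of bonds between the same elements forms, breaks and changes in order. The reactant `[CH3:2]/[CH:7]=[N:4]\[CH2:1]C` is an open-chain imine, and its one carbon-nitrogen double bond joins N4 to C7. The nitrogen N4 carries two carbon neighbours and no hydrogen. On one side stands an ethyl group, attached through C1. This C1 is a methylene carbon that bears H1, a second hydrogen and an unlabelled methyl group, and its bond to N4 is drawn single. On the other side stands C7, which bears one hydrogen and the methyl carbon C2. The carbon C2 carries three hydrogens and is tied to the rest of the molecule by C2-C7 alone. The reactant has no ring and no formal charge. The reacting atoms form a stretch with C1 and C2 at its two ends and N4 and C7 between them, and H1 passes from one end of that stretch to the other. Two molecules leave the step. One is methane, `[CH4:2]`, in which C2 now bears four hydrogens, the former H1 among them. The other is `[CH-:7]=[N+:4]=[CH:1]C`, an open chain of three heavy atoms with a methyl group on its C1 end. In it, C1-N4 rises to a double bond. The atom C1 now bears one hydrogen, N4 stands between two double bonds with a formal positive charge, and C7 bears one hydrogen and a formal negative charge. Counted from the minimum at the reactant end of the path: electronic energies, gas phase, geometries from B3LYP-D3(BJ)/def2-SVP throughout. At M06-2X/def2-TZVP this step's barrier is 93.3 kcal/mol, at ωB97M-V/def2-TZVP 93.3 kcal/mol: a move by 0.0 kcal/mol. That move has a median of +0.4 kcal/mol in its class (79 steps computed alike) and runs from -0.1 kcal/mol to +0.8 kcal/mol in eight of ten: this step lies inside that span. Between M06-2X/def2-TZVP and ωB97M-V/def2-TZVP the class's median move is small, +0.4 kcal/mol: on a next step of this class computed alike it is the allowance that counts: 0.5 kcal/mol around the barrier at M06-2X/def2-TZVP with the median added, as in eight of ten or more of these steps. On this step itself 93.3 kcal/mol with the median added gives 93.7 kcal/mol, 0.4 kcal/mol from the 93.3 kcal/mol at ωB97M-V/def2-TZVP: within that allowance; with nothing added the two barriers lie 0.0 kcal/mol apart; this step is one of the 79 steps counted.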